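In `FC(F)(F)[C:5]#[N+:8][S-:2].FC(F)(F)/[N:7]=[CH:3]/c1ccccc1>>FC(F)(F)[C:5]1=[N:8][S:2][N:7](C(F)(F)F)[C@@H:3]1c1ccccc1`, a trifluoromethyl group sits on C5 and a second one on N7, while C3 carries a phenyl ring and one hydrogen. S2 and N8 stand next to each other in the left-hand molecule: N8 is drawn with a positive formal charge and S2 with a negative one. C5-N8 is drawn triple on the left and double on the right. Two bonds form, C5-C3 and S2-N7, and C3-N7 drops to a single bond. The product as drawn holds a five-membered ring.

As drawn, from left to right, this step is a 1,3-dipolar cycloaddition of a nitrile sulfide to an imine. This way round is computed here as a rival to the other one; whether partners of these two kinds take it in an experiment is not said here.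

What stays open is how high the saddle point stands, and which number deserves the name of barrier. Does one saddle point carry one figure? Does that figure move with the kind of energy, with the level of theory, with the medium?

What follows is electronic energy at ωB97M-V/def2-TZVP on geometries from B3LYP-D3(BJ)/def2-SVP in the gas phase wherever nothing else is named, with each barrier counted from the separated molecules. For this saddle point the calculation arrives at a barrier of 8.5 kcal/mol in electronic energy above the separated molecules at ωB97M-V/def2-TZVP//B3LYP-D3(BJ)/def2-SVP in the gas phase.

Take the kind of energy next, keeping the saddle point and the separated molecules as they are. Zero-point energy is the energy of vibration that a molecule keeps even in its lowest state. The sequence of kinds starts there, with a barrier of 9.1 kcal/mol in electronic energy with zero-point energy above the separated molecules at ωB97M-V/def2-TZVP//B3LYP-D3(BJ)/def2-SVP in the gas phase. Enthalpy comes next, with a barrier of 8.6 kcal/mol in enthalpy above the separated molecules at ωB97M-V/def2-TZVP//B3LYP-D3(BJ)/def2-SVP in the gas phase. Free energy then enters, with a barrier of 23.4 kcal/mol in free energy (harmonic, 1 atm) above the separated molecules at ωB97M-V/def2-TZVP//B3LYP-D3(BJ)/def2-SVP in the gas phase. The treatment of the low modes brings a barrier of 23.6 kcal/mol in free energy (low modes after Grimme, 1 atm) above the separated molecules at ωB97M-V/def2-TZVP//B3LYP-D3(BJ)/def2-SVP in the gas phase. The standard state remains. Its change brings a barrier of 21.7 kcal/mol in free energy (low modes after Grimme, 1 M) above the separated molecules at ωB97M-V/def2-TZVP//B3LYP-D3(BJ)/def2-SVP in the gas phase.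

What happens when the geometries stay and the level of theory changes? Keeping the structures of the saddle point and of the minima on both sides as B3LYP-D3(BJ)/def2-SVP gave them, the barrier in electronic energy above the separated molecules in the gas phase is 4.5 kcal/mol at B3LYP-D3(BJ)/def2-SVP, 15.7 kcal/mol at B3LYP/6-31G(d), 8.7 kcal/mol at B3LYP-D3(BJ)/def2-TZVP, 10.5 kcal/mol at M06-2X/def2-TZVP and 8.5 kcal/mol at ωB97M-V/def2-TZVP.

And the medium? For the first of two solvents, going from the gas phase to the SMD (solvation model based on density) continuum model of acetonitrile at B3LYP-D3(BJ)/def2-SVP, in electronic energy, raises the barrier, counted from the separated molecules, by 3.0 kcal/mol. For the second solvent, going from the gas phase to the SMD (solvation model based on density) continuum model of toluene at B3LYP-D3(BJ)/def2-SVP, in electronic energy, raises the barrier, counted from the separated molecules, by 2.5 kcal/mol.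

The path ends with a -23.9 kcal/mol reaction energy in electronic energy between the minima at the two ends of the path at B3LYP-D3(BJ)/def2-SVP in the gas phase. The same path shows a -37.9 kcal/mol reaction energy in electronic energy between the minima at the two ends of the path at ωB97M-V/def2-TZVP//B3LYP-D3(BJ)/def2-SVP in the gas phase.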